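The azide group of `Cc1cc[n:8][c:3]([N:7]=[N+:2]=[N-:4])c1` sits on C3, the ring carbon directly next to the ring nitrogen N8. The methyl group stands on the ring carbon para to N8 and meta to C3, so it sits on neither reacting atom and on no neighbour of one. The other ring neighbour of C3 is a plain ring carbon bearing hydrogen. The azide itself is a chain of three nitrogens: N7 is bound to C3, N2 is the central atom with a formal positive charge, and N4 is the terminal atom with a formal negative charge. Walking from N4 through N2 and N7 to C3 leads straight on to N8, so a bond between the chain end N4 and the ring nitrogen N8 closes a ring of five atoms. That is the reaction as drawn: `Cc1cc[n:8][c:3]([N:7]=[N+:2]=[N-:4])c1>>Cc1cc[n:8]2[c:3](c1)[n:7][n:2][n:4]2`. N8-N4 is the one new bond, and no bond breaks, so reactant and product are isomers. In `Cc1cc[n:8]2[n:4][n:2][n:7][c:3]2c1` the five-membered ring holds N8, C3, N7, N2 and N4, and it shares N8 and C3 with the six-membered ring of the pyridine part. N8 has two neighbours in the reactant and three in the product, N4 being the third. N4 starts as a chain end with one neighbour and ends as a ring atom with two. The reactant is drawn with a pair of opposite formal charges on N2 and N4, and the product is drawn with none. The methyl group stays where it was, on a carbon outside the new ring. The step therefore takes one molecule to one molecule, a ring closure at the azide-bearing end of the structure, with no partner involved.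

Energies are electronic, at B3LYP-D3(BJ)/def2-SVP; the barrier is counted from the minimum at the reactant end of the path; each number in a solvent rests on single points at the gas-phase geometries and is set against the gas phase; 0.5 kcal/mol or less counts as about the same. The ring closure has a barrier of 20.3 kcal/mol in the gas phase. With the conductor-like model, acetonitrile lowers the barrier by 1.5 kcal/mol; toluene lowers it by 0.8 kcal/mol. With SMD, acetonitrile lowers the barrier by 2.3 kcal/mol; toluene lowers it by 1.5 kcal/mol. For acetonitrile SMD leaves the barrier 0.8 kcal/mol below the conductor-like model's, the larger of the two gaps between the models. By charge is meant the IAO charge. The labelled atoms are the ring nitrogen N8, the ring carbon C3 and the azide nitrogens N7, N2 and N4; at them N8-N4 forms, C3-N7 gains double-bond character and N2-N4 changes its computed bond order. At the transition state the labelled atoms bear 0.37 e less charge, signs aside, than at the reactant end of the path. Take 100 steps computed alike whose labelled atoms bear over 0.10 e less charge, signs aside, at the transition state: acetonitrile in the conductor-like model lowers the barrier in 31 of them, leaves it about the same in 36 and raises it in 33; this step is among the 31 with the lower barrier; in SMD acetonitrile lowers this step's barrier.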